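In `O=[N+]([O-])c1ccc([C:1]#[N+:2][O-:6])cc1` the carbon C1 carries the para-nitrophenyl ring and is tied to N2, which bears the formal positive charge; O6, at the end of this three-atom unit, bears the negative one. In `C[C:4]1=[CH:8]C1` the double bond C8-C4 lies inside a three-membered ring. C4 holds the methyl group, C8 a hydrogen.

Which bonds must change to reach `C[C@@:4]12C[C@@H:8]1[C:1](c1ccc([N+](=O)[O-])cc1)=[N:2][O:6]2`? C1-C8 forms and O6-C4 forms. C1-N2 drops to a double bond, and C8-C4 drops to a single bond. In the product the oxygen sits on the carbon that holds the methyl group. The three-membered carbon ring is still there as drawn, and two of its atoms also belong to the new heterocycle.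

What shape does the saddle point have? The reacting atoms C1, N2, O6, C4 and C8 form a ring of five atoms there.

Where do the geometries come from? The saddle point and the minima on both sides were optimised at B3LYP-D3(BJ)/def2-SVP in the gas phase, and every other level is a single point on those structures. As for the convention of the energies, barriers are counted from the separated molecules; unless something else is named they are given in electronic energy, in the gas phase, at B3LYP-D3(BJ)/def2-SVP.

How high is the barrier at the geometry's own level, and what do the other levels make of it? In the calculation, with the saddle point and the minima on both sides kept as optimised at B3LYP-D3(BJ)/def2-SVP, the barrier in electronic energy above the separated molecules in the gas phase comes to 5.1 kcal/mol at B3LYP-D3(BJ)/def2-SVP, 11.8 kcal/mol at B3LYP/def2-SVP, 7.3 kcal/mol at B3LYP-D3(BJ)/def2-TZVP, 11.7 kcal/mol at M06-2X/def2-TZVP, 5.7 kcal/mol at PBE0-D3(BJ)/def2-SVP and 7.5 kcal/mol at PBE0-D3(BJ)/def2-TZVP.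

How much energy does the ring closure set free? The optimisation level yields a reaction energy of -69.9 kcal/mol in electronic energy between the separate, relaxed molecules of the two sides at B3LYP-D3(BJ)/def2-SVP in the gas phase. The single point lacking the correction term has a reaction energy of -63.2 kcal/mol in electronic energy between the separate, relaxed molecules of the two sides at B3LYP/def2-SVP//B3LYP-D3(BJ)/def2-SVP in the gas phase. With the second basis set comes a reaction energy of -65.5 kcal/mol in electronic energy between the separate, relaxed molecules of the two sides at B3LYP-D3(BJ)/def2-TZVP//B3LYP-D3(BJ)/def2-SVP in the gas phase. Next stands a reaction energy of -71.8 kcal/mol in electronic energy between the separate, relaxed molecules of the two sides at M06-2X/def2-TZVP//B3LYP-D3(BJ)/def2-SVP in the gas phase. The remaining two levels supply a reaction energy of -76.8 kcal/mol in electronic energy between the separate, relaxed molecules of the two sides at PBE0-D3(BJ)/def2-SVP//B3LYP-D3(BJ)/def2-SVP in the gas phase and a reaction energy of -74.1 kcal/mol in electronic energy between the separate, relaxed molecules of the two sides at PBE0-D3(BJ)/def2-TZVP//B3LYP-D3(BJ)/def2-SVP in the gas phase.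

How far does each barrier stand from that of the geometry's own level? Set against B3LYP-D3(BJ)/def2-SVP, B3LYP/def2-SVP//B3LYP-D3(BJ)/def2-SVP raises the barrier, counted from the separated molecules, by 6.6 kcal/mol, both in electronic energy in the gas phase. Set against B3LYP-D3(BJ)/def2-SVP, B3LYP-D3(BJ)/def2-TZVP//B3LYP-D3(BJ)/def2-SVP raises the barrier, counted from the separated molecules, by 2.2 kcal/mol, both in electronic energy in the gas phase. Set against B3LYP-D3(BJ)/def2-SVP, M06-2X/def2-TZVP//B3LYP-D3(BJ)/def2-SVP raises the barrier, counted from the separated molecules, by 6.5 kcal/mol, both in electronic energy in the gas phase. Set against B3LYP-D3(BJ)/def2-SVP, PBE0-D3(BJ)/def2-SVP//B3LYP-D3(BJ)/def2-SVP moves the barrier, counted from the separated molecules, by 0.6 kcal/mol, which counts as about the same, both in electronic energy in the gas phase. Set against B3LYP-D3(BJ)/def2-SVP, PBE0-D3(BJ)/def2-TZVP//B3LYP-D3(BJ)/def2-SVP raises the barrier, counted from the separated molecules, by 2.4 kcal/mol, both in electronic energy in the gas phase.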